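A forecaster working blind had the structures and the two changing bonds in view, and none of the calculated numbers. The reaction as drawn is `c1(nc(OC[C@@H]2C[C@H]2c2ncccn2)n[c:3]([Cl:4])c1C)NCc1sc(nc1C)C.C[NH:9]C>>c1ccnc(n1)[C@H]1[C@@H](C1)COc1nc(NCc2c(nc(C)s2)C)c(C)[c:3](n1)[NH+:9](C)C.[Cl-:4]`. In kind, the step is an attack of a neutral amine at a chlorine-bearing heteroaryl carbon. The ring that bears C3 has six atoms, two of them nitrogen, and a methyl group stands on the ring carbon next to C3. N9 is the nitrogen of the dimethylamine and carries one hydrogen. In the drawn product C3 bears N9, which has a positive formal charge, and Cl4 stands apart as chloride. C3-N9 forms and C3-Cl4 breaks in the same step.

The forecaster reasoned that the ring nitrogen beside C3 could hold the incoming negative charge. It reasoned that the amino and alkoxy substituents would donate electron density into the ring and reduce its electrophilicity. The forecaster judged charge separation to be the main cost, with two neutral partners heading toward an ammonium centre and a chloride ion in the gas phase. It assumed that no base was available to remove the proton from N9. It expected a zwitterionic addition intermediate to have little stability in the gas phase. The forecaster pictured the chlorine departing as the nitrogen bonded. It expected the hydrogen on N9 to lean toward the departing chlorine and to keep the barrier from becoming extreme. From these points the forecaster guessed a value for the barrier. It expected C3-N9 to be well formed at the saddle point but longer than a normal bond. It expected C3-Cl4 to be clearly stretched beyond its usual length as chloride departure accompanied the development of charge.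

A neural network potential named OrbMol v2 produced the geometries and energies. Gas-phase electronic energy is meant, measured from the complex of the two partners. In the calculation, the attack at C3 has a 26.0 kcal/mol barrier. The blind forecast of 35.0 kcal/mol for the barrier lay 9.0 kcal/mol too high. The step as drawn has a reaction energy of -14.2 kcal/mol, between the path's two minima, where the products stay together as an ion pair. One arrangement and conformer of the partners was followed, and a lower one may exist.

GFN2-xTB gave the Wiberg bond orders and the charges. Between the two partners, the dimethylamine has given up electron density at the transition state, and the substrate has taken up electron density at the saddle point. The new bond shows C3-N9 with a bond order of 0.57 in the transition state and a C3-N9 distance of 1.73 Å at the saddle point. The forecast of 1.70 Å for C3-N9 lay 0.03 Å too short. The product side shows C3-N9 of length 1.46 Å at the path's product end. For the bond to chlorine, the optimised structures give C3-Cl4 of length 1.74 Å at the path's start. Opposite it stand C3-Cl4 with a bond order of 0.75 at the transition state and a C3-Cl4 distance of 1.91 Å in the transition state. The forecast of 2.25 Å for C3-Cl4 came out 0.34 Å too long. The potential mimics ωB97M-V/def2-TZVPD. To agree with DFT on steps of this kind, the energy of the saddle point was lowered by three tenths of a kcal/mol.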